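Which bonds change in the step `N/[N:9]=[C:5](\N)N[O:4][CH:2]=O>>N[N:9]([CH:2]=O)[C:5]1(N)N[O:4]1`, and what does a second kind of calculation make of its barrier, for this step, beside its class and for a next step of that class? The class of this step gathers steps that start from one molecule, drawn from a public data set and recomputed alike, in each of which, as here, a carbon-nitrogen bond forms, a carbon-oxygen bond forms, a carbon-oxygen bond breaks and a carbon-nitrogen double bond becomes a single bond. For the class it counts which bonds change and which of them share an atom, nothing else in the molecule; no member has more than 9 non-hydrogen atoms.

The bonds to be made are C2-N9 and C5-O4; the bond to be broken is C2-O4, and C5-N9 drops to a single bond. The reactant is an open chain. C2 is a formyl carbon: it carries one hydrogen and a doubly bonded oxygen, and its single bond runs to O4. O4 is joined also to a nitrogen that bears one hydrogen, and this nitrogen is attached to C5. C5 carries, besides that nitrogen, an amino group and the double bond to N9. N9 bears a second amino group. At the saddle point the reacting atoms C2, O4, C5 and N9 form a ring of four atoms. What is new in the product is a ring of three atoms, closed by C5-O4 with the nitrogen that links C5 and O4 as its third member. O4 now bears C5 in place of C2. C5 bears O4, the ring nitrogen, its amino group and N9, and N9 now bears the formyl group, C5 and its amino group.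

Geometries from B3LYP-D3(BJ)/def2-SVP; on them electronic energies in the gas phase, barriers from the minimum at the reactant end of the path. This step's barrier is 46.2 kcal/mol at M06-2X/def2-TZVP and 42.7 kcal/mol at ωB97M-V/def2-TZVP: it moves by -3.5 kcal/mol. Its class, 74 steps computed alike, has a median of -2.6 kcal/mol for that change, with eight of ten from -3.7 kcal/mol to -1.8 kcal/mol: this step lies inside that span. For a next step of this class computed alike, add the class's median to its barrier at M06-2X/def2-TZVP and allow 1.1 kcal/mol either way for the barrier at ωB97M-V/def2-TZVP: of the steps counted, eight of ten or more bear that out. With nothing added this step's barriers at M06-2X/def2-TZVP and at ωB97M-V/def2-TZVP lie 3.5 kcal/mol apart; once the median is added the distance is 0.9 kcal/mol (the sum: 43.6 kcal/mol): within the allowance. The 74 steps counted include this step.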